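Which bonds change when chloroketene and dimethylketene combine, and how far is the reaction energy of that step corrected? In `O=[C:2]=[CH:5]Cl.CC(C)=[C:9]=[O:1]>>CC(C)=[C:9]1[C@@H:5](Cl)[C:2](=O)[O:1]1`, a chlorine and a hydrogen sit on C5, and two methyl groups sit on the carbon next to C9. The step drawn here, read from left to right, is a [2+2] cycloaddition of two ketenes to a 4-alkylidene beta-lactone (the diketene type). The left side holds two molecules: chloroketene, `O=[C:2]=[CH:5]Cl`, whose central carbon is C2, and dimethylketene, `CC(C)=[C:9]=[O:1]`, whose central carbon is C9 and whose oxygen is O1. The right side holds one molecule, `CC(C)=[C:9]1[C@@H:5](Cl)[C:2](=O)[O:1]1`, and it has a four-membered ring. Two bonds form. C5-C9 joins the chlorine-bearing end of chloroketene to the central carbon of dimethylketene. C2-O1 joins the central carbon of chloroketene to the oxygen of dimethylketene. C5-C2, drawn double in chloroketene, drops to a single bond, and C9-O1, drawn double in dimethylketene, drops to a single bond. No pair of atoms loses its connection outright. C5 is a stereocentre in the product, drawn with one defined configuration. Everything here is at B3LYP-D3(BJ)/def2-SVP in the gas phase, the geometries and harmonic frequencies too; the class is one in which two molecules become one; a reaction energy here is the product side's energy less the reactant side's, taken between the separate, relaxed molecules of the two sides; free energies are for ideal gases at 298.15 K, each species at 1 atm. For this step the calculation gives a reaction energy of -37.6 kcal/mol in electronic energy and of -20.8 kcal/mol in free energy: its correction is +16.8 kcal/mol. By itself the entropy term is +14.0 kcal/mol: of two molecules' translation and rotation only one molecule's is left in the product; zero-point energy and thermal enthalpy make up the other +2.8 kcal/mol of the correction. Leaving the class aside and counting all 22,021 computed steps in which two molecules become one, none larger than 28 non-hydrogen atoms, the correction has a median of +18.1 kcal/mol, and four in five lie between +16.1 kcal/mol and +19.7 kcal/mol; without a class to go by, the estimate is the electronic reaction energy plus 18.1 kcal/mol, give or take 2.0 kcal/mol. That count is mostly of cycloadditions, though, and a whole class of any kind can lie outside its margin, often at about 15 kcal/mol. The 134 steps counted for this class have their median correction at +17.4 kcal/mol, and four in five of the corrections lie between +16.9 kcal/mol and +18.1 kcal/mol; this step's own correction lies under that range. To estimate the reaction energy in free energy of a further step of this class, add 17.4 kcal/mol to its electronic reaction energy and allow 0.7 kcal/mol, as far as that range reaches from the median; what the margin covers is the correction's spread, not the error of a reaction energy. Here the rule by the count of molecules yields -19.5 kcal/mol and the calculation -20.8 kcal/mol: a gap of 1.3 kcal/mol, inside that rule's margin of 2.0 kcal/mol. By the class's median, -37.6 kcal/mol plus 17.4 kcal/mol, the estimate for this step is -20.2 kcal/mol: a gap of 0.6 kcal/mol to the computed -20.8 kcal/mol, inside the class's margin of 0.7 kcal/mol; of the two the class's rule lands nearer; since the class's margin is the longer side of the class's range, a step beyond the end nearer the median can still lie inside that margin.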